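A: Start with the drawn reactant, `N[C@H:8]([C:7]#[N:5])[C:3]#[CH:6]`. C8 carries an amino group, a hydrogen, the cyano group through C7, and the ethynyl group through C3. C6 is the terminal alkyne carbon with its own hydrogen.

B: And the product?

A: `N[CH:8]=[C:3]=[CH:6][N+:5]#[C-:7]`. The cyano group has turned round. C8-C7 breaks and C6-N5 forms, so the group now hangs on the chain through nitrogen, with a formal positive charge on N5 and a formal negative charge on C7. In the chain, C8-C3 rises to a double bond. The neighbour C3-C6 drops to a double bond. The amino group stays on C8.

B: What does the array of reacting atoms look like?

A: C8, C7, N5, C6 and C3 form a ring of five atoms at the transition state.

B: What would one expect from the structures alone?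

A: The forecaster reasoned that the amino lone pair could push toward C8 as the cyano group leaves. It expected this help to make the cleavage run ahead of the new bond. The forecaster pictured the chain relaying positive character to C6, where the nitrogen end would then attach.

B: And the position of the saddle point?

A: The forecaster judged the product side to be the less stable one. It therefore expected a late transition state. The forecaster thought the reorganisation in an isolated molecule would be costly, so it expected a high barrier. The forecaster pictured a stage of loosening and a stage of capture, and it expected both to pass through one transition state.

B: Then conventions, before any value.

A: For the energies, unless something else is named, an energy here is an electronic energy at B3LYP-D3(BJ)/def2-SVP in the gas phase, and a barrier is counted from the minimum at the reactant end of the path. For the bonds, bond orders are Wiberg bond orders in the IAO basis.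

B: Look at the top of the path. How do the two ends of the cyano group stand between C8 and C6 there?

A: In the calculation, at 58% of the stretch of the path in which the bonds change the electronic energy at B3LYP-D3(BJ)/def2-SVP in the gas phase is 63.8 kcal/mol above the minimum at the reactant end of the path, with C6-N5 at 2.46 Å (bond order 0.11), C8-C7 at 2.64 Å (0.13).

B: Which makes the climb how high?

A: The path shows a 63.8 kcal/mol barrier in electronic energy above the minimum at the reactant end of the path at B3LYP-D3(BJ)/def2-SVP in the gas phase. Single points on the same geometries give a 64.1 kcal/mol barrier in electronic energy above the minimum at the reactant end of the path at ωB97M-V/def2-TZVP//B3LYP-D3(BJ)/def2-SVP in the gas phase.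

B: Against the estimate?

A: The blind forecast of 38.0 kcal/mol for the barrier in electronic energy above the minimum at the reactant end of the path at B3LYP-D3(BJ)/def2-SVP in the gas phase lies 25.8 kcal/mol under the calculated value.

B: Now the location of that saddle point.

A: The blind forecast that the transition state would be late does not hold: judged by how far the bond changes have come, the transition state is central.

B: What about the sequence of the two bonds?

A: On that question, the forecast that C8-C7 would change before C6-N5 along the path holds: along the path C6-N5 lags behind C8-C7.

B: Does the profile show anything besides the one hump?

A: As to its shape, the forecast that the path would run in two stages does not hold: the path has a single stage.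

B: Then go to the product end. What is left to look at is the contact of N5 with C6 and the distance of C7 from C8.

A: There, at 99% of the stretch of the path in which the bonds change the electronic energy at B3LYP-D3(BJ)/def2-SVP in the gas phase is 26.4 kcal/mol above the minimum at the reactant end of the path, with C6-N5 at 1.53 Å (bond order 0.92), C8-C7 at 2.98 Å (0.00).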